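Bonds to sort out in `N#CC[C:8](CC#N)=[S+:4][O-:1].c1coc([C:5]#[CH:9])n1>>N#CC[C:8]1(CC#N)[S:4][O:1][C:5](c2ncco2)=[CH:9]1`: C8-C9 and O1-C5 are the new ones, C8-S4 drops to a single bond, and C9-C5 drops to a double bond. Nothing comes apart outright, so every atom of both partners ends up in one molecule.

Now the left-hand partner. C8 carries two cyanomethyl arms and is double-bonded to S4; S4 bears the formal plus and is single-bonded to O1, which bears the formal minus. That gives a three-atom chain, C8, S4, O1, with a carbon at one end and an oxygen at the other, and those two ends are the atoms that pick up new bonds. The other partner is a terminal alkyne: C9 carries the hydrogen, and C5 is attached to an oxazole ring at the carbon between the ring oxygen and the ring nitrogen. C5 and C9 are the two atoms of the triple bond, so each end of the chain has one alkyne carbon to bond to.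

Which end goes to which carbon? The product as drawn settles that: O1 is on C5, the carbon with the oxazole, and C8 is on C9, the carbon with the hydrogen. Read around the product ring: C8, S4, O1, C5, C9, back to C8, five atoms, with a double bond between C5 and C9. The formal charges are gone: S4 has two single bonds, to C8 and to O1, and C8 has four single bonds, to its two arms, S4 and C9. Both cyano groups stay as drawn, on arms that take no part in the bond changes. At the saddle point the reacting atoms form a ring of five atoms.

Each number in a solvent rests on single points at the gas-phase geometries, in electronic energy at B3LYP-D3(BJ)/def2-SVP, and is set against the gas phase; the barrier is counted from the complex of the two partners; up to 0.5 kcal/mol counts as about the same.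

The calculation finds a barrier of 20.5 kcal/mol in the gas phase for this step.

Acetonitrile lowers the barrier by 1.2 kcal/mol in the conductor-like model and lowers it by 1.6 kcal/mol in SMD.

The hydrogen on C9 stays on C9 in the product.

Toluene lowers the barrier by 0.6 kcal/mol in the conductor-like model and lowers it by 0.5 kcal/mol in SMD: the second counts as about the same as in the gas phase.

Acetonitrile leaves the barrier 0.6 kcal/mol below where toluene leaves it, both in the conductor-like model.

The oxazole ring stays attached to C5 throughout, as drawn on both sides.

By charge is meant the IAO charge.

The labelled atoms are O1, S4 and C8 of the three-atom chain and C5 and C9 of the alkyne: C8-C9 and O1-C5 form, C8-S4 drops to a single bond, and C9-C5 drops to a double bond.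

At the transition state the labelled atoms bear 0.34 e less charge, signs aside, than at the reactant end of the path.

Take 100 steps computed alike whose labelled atoms bear over 0.10 e less charge, signs aside, at the transition state: acetonitrile in the conductor-like model lowers the barrier in 31 of them, leaves it about the same in 38 and raises it in 31; this step is among the 31 with the lower barrier; in SMD acetonitrile lowers this step's barrier. On the same geometries the more reliable ωB97M-V/def2-TZVP gives this step a gas-phase barrier of 28.9 kcal/mol.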